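Look at what sits on the reacting atoms in `C/[C:8](=[CH:4]/[C:2](c1ccccn1)=[O:5])[O:9][SiH:6](C)C>>C[C:8](/[CH:4]=[C:2](/c1ccccn1)[O:5][SiH:6](C)C)=[O:9]`. Si6 carries two methyl groups and a hydrogen and is bonded to O9. O9 stands on C8, which also bears a methyl group and is double-bonded to C4. C4 carries one hydrogen and is joined to C2, which bears a pyridine ring and the carbonyl oxygen O5. As drawn, from left to right, this step is a 1,5-shift of a silyl group between the two oxygens of a silyl enol ether of a 1,3-dicarbonyl compound. Reading the two sides, O5-Si6 forms and O9-Si6 breaks. C2-C4 and C8-O9 each rise to a double bond, while O5-C2 and C4-C8 each drop to a single bond.

The forecaster reasoned that all of this could happen in one concerted motion. It pictured the silicon between the two oxygens at the saddle point, and it thought a five-coordinate silicon should be easy to reach. The forecaster judged that a silyl group should shift between such oxygens with greater ease than a proton or a carbon group, but it was mistaken about the proton, whose transfer in the hydrogen-bonded enol is easier than the silyl shift. It expected the partial loss of oxygen-silicon bonding to be the price of that move. The forecaster reasoned that the pyridine ring would gain about as much from a carbonyl in the reactant as from a carbon-carbon double bond in the product. It expected the silicon to sit on oxygens of comparable basicity, so the two isomers should lie close in energy. It expected the longer conjugation of the product to tip the balance slightly, which would make the step marginally downhill.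

Now for the climb itself. Unless something else is named, an energy here is an electronic energy at ωB97M-V/def2-TZVP on geometries from B3LYP-D3(BJ)/def2-SVP in the gas phase, and a barrier is counted from the reactant at its lowest located minimum. The step has a barrier in electronic energy above the reactant at its lowest located minimum at ωB97M-V/def2-TZVP//B3LYP-D3(BJ)/def2-SVP in the gas phase that comes to 6.5 kcal/mol. On the height of that climb, the blind forecast of 21.0 kcal/mol for the barrier in electronic energy above the reactant at its lowest located minimum at ωB97M-V/def2-TZVP//B3LYP-D3(BJ)/def2-SVP in the gas phase was 14.5 kcal/mol too high.

Zero-point energy comes in next, with a barrier in electronic energy with zero-point energy above the reactant at its lowest located minimum at ωB97M-V/def2-TZVP//B3LYP-D3(BJ)/def2-SVP in the gas phase that comes to 6.4 kcal/mol. The enthalpy of activation is the heat content of the saddle point minus that of the reactant at constant pressure, with the vibrational energy of both counted in. The step then shows a barrier in enthalpy above the reactant at its lowest located minimum at ωB97M-V/def2-TZVP//B3LYP-D3(BJ)/def2-SVP in the gas phase that comes to 5.7 kcal/mol. Free energy with harmonic vibrations brings a barrier in free energy (harmonic, 1 atm) above the reactant at its lowest located minimum at ωB97M-V/def2-TZVP//B3LYP-D3(BJ)/def2-SVP in the gas phase that comes to 8.0 kcal/mol. Going from electronic energy to free energy (harmonic, 1 atm) at B3LYP-D3(BJ)/def2-SVP in the gas phase raises the barrier, counted from the reactant at its lowest located minimum, by 1.4 kcal/mol. With the low modes treated differently, the calculation has a barrier in free energy (low modes after Grimme, 1 atm) above the reactant at its lowest located minimum at ωB97M-V/def2-TZVP//B3LYP-D3(BJ)/def2-SVP in the gas phase that comes to 7.3 kcal/mol. The last item is the standard state, where the low-mode treatment brings a barrier in free energy (low modes after Grimme, 1 M) above the reactant at its lowest located minimum at ωB97M-V/def2-TZVP//B3LYP-D3(BJ)/def2-SVP in the gas phase that comes to 7.3 kcal/mol. The harmonic treatment in that standard state brings a barrier in free energy (harmonic, 1 M) above the reactant at its lowest located minimum at ωB97M-V/def2-TZVP//B3LYP-D3(BJ)/def2-SVP in the gas phase that comes to 8.0 kcal/mol.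

The path ends with a 0.2 kcal/mol reaction energy in electronic energy between the minima at the two ends of the path at ωB97M-V/def2-TZVP//B3LYP-D3(BJ)/def2-SVP in the gas phase. The same minima carry a -0.2 kcal/mol reaction energy in electronic energy between the minima at the two ends of the path at B3LYP-D3(BJ)/def2-SVP in the gas phase. The separate molecules give a 0.0 kcal/mol reaction energy in electronic energy between the separate, relaxed molecules of the two sides at ωB97M-V/def2-TZVP//B3LYP-D3(BJ)/def2-SVP in the gas phase. The blind forecast of -1.0 kcal/mol for the reaction energy in electronic energy between the separate, relaxed molecules of the two sides at ωB97M-V/def2-TZVP//B3LYP-D3(BJ)/def2-SVP in the gas phase was 1.0 kcal/mol too low, which counts as a hit.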